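`C[C-:8]=[N+:6]=[O:7].C[C-:3]=[N+:9]=[O:5]`

The bonds change in a ring of six atoms at the saddle point: C8, N6, O7, C3, N9 and O5. Two copies of one molecule, `C[C-:8]=[N+:6]=[O:7]` and `C[C-:3]=[N+:9]=[O:5]`, supply three of these atoms each, and each brings a carbon end that carries a methyl group and an oxygen end.

Which bonds have to be made? The carbon of each molecule meets the oxygen of the other. C8-O5 forms and C3-O7 forms, and no bond of the drawn reactants breaks. The product `C[C:8]1=[N:6][O:7][C:3](C)=[N:9][O:5]1` holds both new links in one ring, with the two methyl groups still on C8 and C3.

How high is the climb to this saddle point? A barrier is always a barrier at some level, and the convention has to be fixed before any value is named: energies are given in electronic energy at B3LYP-D3(BJ)/def2-SVP in the gas phase, unless something else is named, and a barrier is counted from the separated molecules. For the head-to-tail meeting of the two molecules the calculation finds a barrier of 31.8 kcal/mol in electronic energy above the separated molecules at B3LYP-D3(BJ)/def2-SVP in the gas phase.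

What part of this value belongs to the dispersion term? Leaving that term out on the same geometries yields a barrier of 36.7 kcal/mol in electronic energy above the separated molecules at B3LYP/def2-SVP//B3LYP-D3(BJ)/def2-SVP in the gas phase. Stated as a shift, at B3LYP-D3(BJ)/def2-SVP, in electronic energy, the D3(BJ) dispersion term lowers the barrier, counted from the separated molecules, by 4.9 kcal/mol.

What does the next level in the series say on the same geometries? Single points on those geometries return a barrier of 34.4 kcal/mol in electronic energy above the separated molecules at M06-2X/def2-TZVP//B3LYP-D3(BJ)/def2-SVP in the gas phase. Set against the level of the geometries, in electronic energy in the gas phase, the change from B3LYP-D3(BJ)/def2-SVP to M06-2X/def2-TZVP//B3LYP-D3(BJ)/def2-SVP raises the barrier, counted from the separated molecules, by 2.6 kcal/mol.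

And the remaining level? Single points on the same geometries come out as a barrier of 29.7 kcal/mol in electronic energy above the separated molecules at ωB97M-V/def2-TZVP//B3LYP-D3(BJ)/def2-SVP in the gas phase. Against the geometries' own level, in electronic energy in the gas phase, the change from B3LYP-D3(BJ)/def2-SVP to ωB97M-V/def2-TZVP//B3LYP-D3(BJ)/def2-SVP lowers the barrier, counted from the separated molecules, by 2.2 kcal/mol.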